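`Fc1cc(F)cc([N+:9]([BH3-:6])=[CH2:7])c1`

A: Start with the drawing. N9 carries three groups: a phenyl ring with two fluorines on it, the boron B6, and the methylene carbon C7, joined to N9 by a double bond. N9 bears a formal plus charge and B6 a formal minus charge. B6 holds three hydrogens, H6 among them, and C7 holds two.

B: And the step as drawn?

A: `Fc1cc(F)cc([N+:9]([BH3-:6])=[CH2:7])c1>>Fc1cc(F)cc([N:9]([BH2:6])[CH3:7])c1`

B: Which bonds change?

A: H6-C7 forms and B6-H6 breaks. C7-N9 drops to a single bond. B6 and C7 are both bonded to N9, so H6 moves between two atoms that share a neighbour. On the right, C7 is a methyl carbon, B6 holds two hydrogens, and neither N9 nor B6 has a formal charge.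

B: What do we call that?

A: The step drawn here, read from left to right, is a hydride shift from boron to carbon in the Lewis adduct of a borane and an imine. The step starts from the Lewis adduct of the borane and the imine, and the B-N bond stays; the saddle point and the path are computed here for that adduct alone, in the gas phase.

B: Then the open questions. How high is the saddle point that H6 passes between B6 and C7? Does that height move when the level of theory changes on the same geometries? Where does the step end?

A: For the energies, here the level is ωB97M-V/def2-TZVP//B3LYP-D3(BJ)/def2-SVP in the gas phase, energies are told in electronic energy and a barrier is measured from the reactant at its lowest located minimum, save where something else is named.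

B: And the height?

A: The calculation gives a 25.8 kcal/mol barrier at ωB97M-V/def2-TZVP//B3LYP-D3(BJ)/def2-SVP in the gas phase, in electronic energy, above the reactant at its lowest located minimum.

B: That is one number for one saddle point. What do the other levels make of the same structures?

A: The barrier in electronic energy above the reactant at its lowest located minimum in the gas phase, always with the saddle point and the minima on both sides as optimised at B3LYP-D3(BJ)/def2-SVP, comes to 25.6 kcal/mol at B3LYP-D3(BJ)/def2-SVP, 25.9 kcal/mol at B3LYP-D3(BJ)/def2-TZVP, 25.9 kcal/mol at M06-2X/def2-TZVP, 24.0 kcal/mol at PBE0-D3(BJ)/def2-TZVP and 25.8 kcal/mol at ωB97M-V/def2-TZVP.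

B: Set them one at a time against the level of the geometries. How far does each move?

A: From B3LYP-D3(BJ)/def2-SVP to B3LYP-D3(BJ)/def2-TZVP//B3LYP-D3(BJ)/def2-SVP the barrier, counted from the reactant at its lowest located minimum, moves by 0.3 kcal/mol: the two values count as about the same; both barriers are in electronic energy in the gas phase.

B: The next one?

A: From B3LYP-D3(BJ)/def2-SVP to M06-2X/def2-TZVP//B3LYP-D3(BJ)/def2-SVP the barrier, counted from the reactant at its lowest located minimum, moves by 0.3 kcal/mol: the two values count as about the same; both barriers are in electronic energy in the gas phase.

B: One more?

A: From B3LYP-D3(BJ)/def2-SVP to PBE0-D3(BJ)/def2-TZVP//B3LYP-D3(BJ)/def2-SVP the barrier, counted from the reactant at its lowest located minimum, falls by 1.6 kcal/mol; both barriers are in electronic energy in the gas phase.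

B: Now the far side of the saddle point. Where does the step lead?

A: The step has a -33.7 kcal/mol reaction energy at B3LYP-D3(BJ)/def2-SVP in the gas phase, in electronic energy, between the minima at the two ends of the path. The path has a -34.0 kcal/mol reaction energy at ωB97M-V/def2-TZVP//B3LYP-D3(BJ)/def2-SVP in the gas phase, in electronic energy, between the minima at the two ends of the path.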